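Which groups sit at the reacting atoms? The reaction as drawn is `c1cncc([C:9]2([N+:3](=[O:4])[O-:1])CC[CH2:5]2)c1>>[O:4]=[N:3][OH:1].c1cncc([C:9]2=[CH:5]CC2)c1`.

The step drawn here, read from left to right, is a five-centre loss of nitrous acid from a nitroalkane.

The reactant, `[O:4]=[N+:3]([O-:1])[C:9]1(c2cccnc2)CC[CH2:5]1`, is a cyclobutane. One ring carbon, C9, bears no hydrogen and carries two substituents: a pyridine ring, and a nitro group bonded through N3. N3 carries O4 and O1, with a formal positive charge on N3 and a formal negative charge on O1. C5, the ring neighbour of C9, is a methylene carbon, and H5 is one of its two hydrogens.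

Which bonds are drawn as changing? C9-N3 breaks, which takes the nitro group off the ring. H5-C5 breaks as well, and H5-O1 forms, which moves H5 from the ring carbon to an oxygen of the nitro group.

What is new in the products? One is `[O:4]=[N:3][OH:1]`, where O1 bears the former H5 and N3 is bonded to no carbon. The other is the cyclobutene `[CH:5]1=[C:9](c2cccnc2)CC1`, where C5-C9 rises to a double bond inside the ring. C9 now bears the pyridine ring and C5 a single hydrogen.

Gas phase, electronic energies, barriers from the reactant at its lowest located minimum; the geometries come from B3LYP-D3(BJ)/def2-SVP.

Between B3LYP/def2-SVP and B3LYP-D3(BJ)/def2-SVP this step's barrier moves by +0.9 kcal/mol: from 41.6 kcal/mol to 42.5 kcal/mol.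

In its class the 94 steps computed alike have a median move of +0.4 kcal/mol; eight of ten of those steps lie between -0.3 kcal/mol and +1.1 kcal/mol: this step lies inside that span.

In the median the class hardly moves, by +0.4 kcal/mol: what matters is the allowance; the class's median added to the barrier at B3LYP/def2-SVP estimates the barrier at B3LYP-D3(BJ)/def2-SVP for a next step computed alike, 0.7 kcal/mol being the allowance: no fewer than eight of ten counted steps lay within the allowance.

Left as they are, this step's two barriers are 0.9 kcal/mol apart; the sum with the median, 42.0 kcal/mol, is 0.5 kcal/mol off, within the allowance.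

None of the 94 steps counted is this step.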